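In `CC(C)[C:4]#[N+:1][O-:6]` the dipole carbon C4 carries an isopropyl group, and the chain runs on through N1 to the negatively charged O6. In `C/[CH:7]=[CH:5]/OC` the alkene carbon C5 bears a methoxy group, C7 bears a methyl group, and the two groups stand trans across the double bond.

What must change to reach `CO[C@H:5]1[C:4](C(C)C)=[N:1][O:6][C@@H:7]1C`? C4-C5 forms and O6-C7 forms, so a ring closes; C4-N1 drops to a double bond and C5-C7 drops to a single bond. The reacting atoms form a ring of five atoms at the transition state.

How high a climb would one guess from this alone? The forecaster reasoned that the methoxy group makes the alkene an activated partner, so the barrier should stay moderate. It thought that the orientation drawn, with O6 going to C7, would be electronically the poorer of the two possible ones. It also expected the substituents at both ends of the new carbon-carbon contact to push the barrier up somewhat. For the reaction energy the forecaster argued that two pi bonds are traded for two sigma bonds, which should release a great deal of energy.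

A convention comes before any value: energies are given in electronic energy at ωB97M-V/def2-TZVP//B3LYP-D3(BJ)/def2-SVP in the gas phase, unless something else is named, and a barrier is counted from the separated molecules. At the saddle point the calculation finds a barrier in electronic energy above the separated molecules at ωB97M-V/def2-TZVP//B3LYP-D3(BJ)/def2-SVP in the gas phase that comes to 17.0 kcal/mol. On this number, the blind forecast of 14.0 kcal/mol for the barrier in electronic energy above the separated molecules at ωB97M-V/def2-TZVP//B3LYP-D3(BJ)/def2-SVP in the gas phase came out 3.0 kcal/mol too low. The ring closure as a whole has a -46.2 kcal/mol reaction energy in electronic energy between the separate, relaxed molecules of the two sides at ωB97M-V/def2-TZVP//B3LYP-D3(BJ)/def2-SVP in the gas phase. The blind forecast of -45.0 kcal/mol for the reaction energy in electronic energy between the separate, relaxed molecules of the two sides at ωB97M-V/def2-TZVP//B3LYP-D3(BJ)/def2-SVP in the gas phase came out 1.2 kcal/mol too high, which counts as a hit.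

What happens to the same saddle point as the kind of energy changes? Going from electronic energy to electronic energy with zero-point energy at B3LYP-D3(BJ)/def2-SVP in the gas phase moves the barrier, counted from the separated molecules, by 0.6 kcal/mol, which counts as about the same. For the next kind, going from electronic energy to enthalpy at B3LYP-D3(BJ)/def2-SVP in the gas phase moves the barrier, counted from the separated molecules, by 0.1 kcal/mol, which counts as about the same. The step to free energy yields a barrier in free energy (harmonic, 1 atm) above the separated molecules at ωB97M-V/def2-TZVP//B3LYP-D3(BJ)/def2-SVP in the gas phase that comes to 30.4 kcal/mol.

Soft vibrations can be handled in another way. After Grimme, each vibration's entropy is placed between that of a harmonic oscillator and that of a free rotor, closer to the rotor the softer the vibration, while zero-point energy and enthalpy stay harmonic. With this treatment the system shows a barrier in free energy (low modes after Grimme, 1 atm) above the separated molecules at ωB97M-V/def2-TZVP//B3LYP-D3(BJ)/def2-SVP in the gas phase that comes to 30.9 kcal/mol. Changing the standard state as well leads to a barrier in free energy (low modes after Grimme, 1 M) above the separated molecules at ωB97M-V/def2-TZVP//B3LYP-D3(BJ)/def2-SVP in the gas phase that comes to 29.0 kcal/mol.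

From where else can the count start? The two partners form a complex, and from it the optimised structures give a barrier in electronic energy above the complex of the two partners at ωB97M-V/def2-TZVP//B3LYP-D3(BJ)/def2-SVP in the gas phase that comes to 22.8 kcal/mol. In free energy this second starting point comes with a barrier in free energy (harmonic, 1 atm) above the complex of the two partners at ωB97M-V/def2-TZVP//B3LYP-D3(BJ)/def2-SVP in the gas phase that comes to 25.1 kcal/mol.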